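"Which number is 'the barrier' of this step, when I keep meeting different values for it?"

Two bonds have to be made in `CC[N+:9](=[CH2:6])[O-:1].COC(OC)[C:2]#[C:3]C>>CC[N:9]1[CH2:6][C:2](C(OC)OC)=[C:3](C)[O:1]1`: C6-C2 and O1-C3. No drawn bond breaks outright. C6-N9 drops to a single bond, and C2-C3, drawn as a triple bond on the left, ends as a double bond on the right. C6 is the methylene carbon on N9, O1 is bonded to N9 as well, and N9 also bears the ethyl group. On the other partner, C2 carries the carbon with the two methoxy groups and C3 carries a methyl group. N9 has a positive formal charge and O1 a negative one on the left, and on the right both charges are gone. The new ring holds five atoms: N9, C6, C2, C3 and O1.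

The step drawn here, read from left to right, is a 1,3-dipolar cycloaddition of a nitrone to an alkyne.

Between the two sides lies a saddle point, and that is where your question belongs. How high does it stand above the starting molecules? Is that height one number, or does it shift when the same structures go to another method? And how far down does the path end?

One saddle point can be quoted with several numbers, all of them correct, and a number means something only along with its conditions. So the conditions come next. Here the level is ωB97M-V/def2-TZVP//B3LYP-D3(BJ)/def2-SVP in the gas phase, energies are told in electronic energy and a barrier is measured from the separated molecules, save where something else is named. For the step drawn above, the calculation arrives at a barrier of 10.4 kcal/mol above the separated molecules, in electronic energy at ωB97M-V/def2-TZVP//B3LYP-D3(BJ)/def2-SVP in the gas phase.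

Now keep the structures fixed and change only the method that supplies the energy. Does the number stay put? Side by side, on the geometries optimised at B3LYP-D3(BJ)/def2-SVP, the saddle point's and those of the minima on both sides, the barrier in electronic energy above the separated molecules in the gas phase comes to 4.8 kcal/mol at B3LYP-D3(BJ)/def2-SVP, 4.4 kcal/mol at B3LYP-D3(BJ)/6-31G(d), 8.8 kcal/mol at PBE0-D3(BJ)/def2-TZVP, 7.4 kcal/mol at ωB97X-D/def2-SVP and 10.4 kcal/mol at ωB97M-V/def2-TZVP.

Each comparison needs a reference, and a natural one is the method that produced the geometries. Take the shifts one at a time. In the calculation, with B3LYP-D3(BJ)/def2-SVP as the reference, B3LYP-D3(BJ)/6-31G(d)//B3LYP-D3(BJ)/def2-SVP moves the barrier, counted from the separated molecules, by no more than 0.4 kcal/mol, in electronic energy in the gas phase: the two values count as about the same. Turning to another method, with B3LYP-D3(BJ)/def2-SVP as the reference, PBE0-D3(BJ)/def2-TZVP//B3LYP-D3(BJ)/def2-SVP gives a barrier, counted from the separated molecules, that is 4.0 kcal/mol higher, in electronic energy in the gas phase. The third comparison runs the same way: with B3LYP-D3(BJ)/def2-SVP as the reference, ωB97X-D/def2-SVP//B3LYP-D3(BJ)/def2-SVP gives a barrier, counted from the separated molecules, that is 2.6 kcal/mol higher, in electronic energy in the gas phase.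

Where does the step lead? The path has a reaction energy that comes to -41.9 kcal/mol between the minima at the two ends of the path, in electronic energy at B3LYP-D3(BJ)/def2-SVP in the gas phase. The step has a reaction energy that comes to -45.1 kcal/mol between the minima at the two ends of the path, in electronic energy at ωB97M-V/def2-TZVP//B3LYP-D3(BJ)/def2-SVP in the gas phase.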